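Let us put the step on the board and read it from left to right: `Clc1ccc([CH:6]=[N+:8]=[N-:1])cc1.FC(F)(F)C[C:9]#[CH:4]>>FC(F)(F)C[C:9]1=[CH:4][N:1]=[N:8][C@H:6]1c1ccc(Cl)cc1`.

We have two bonds to make, C6-C9 and N1-C4. C6 carries the chlorophenyl group and one hydrogen, and N1 is the end atom of the chain C6, N8, N1. On the other partner, C4 is the alkyne carbon that bears hydrogen, and C9 is the alkyne carbon that bears the methylene with the trifluoromethyl group. As the two new bonds form, C6-N8 drops to a single bond and C9-C4 drops to a double bond. In the product, C6, C9, C4, N1 and N8 make up a ring of five atoms. As drawn, from left to right, this step is a 1,3-dipolar cycloaddition of a diazo compound to an alkyne.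

The calculation locates the saddle point and the minima on both sides at B3LYP-D3(BJ)/def2-SVP, in gas phase. At the saddle point, the reacting atoms form a ring of five atoms. Every other level we look at today is a single point on those structures. How high is the barrier at each level, and what is the reaction energy? How far does each barrier stand from the one at the geometry's own level?

What follows is electronic energy at B3LYP-D3(BJ)/def2-SVP in the gas phase, with each barrier counted from the separated molecules, wherever nothing else is named. For the geometry's own level, we write down a 10.2 kcal/mol barrier above the separated molecules, in electronic energy at B3LYP-D3(BJ)/def2-SVP in the gas phase. The first single point on our list carries a 17.0 kcal/mol barrier above the separated molecules, in electronic energy at B3LYP/6-31G(d)//B3LYP-D3(BJ)/def2-SVP in the gas phase. Next on the board, with a new functional and a new basis set, stands a 14.8 kcal/mol barrier above the separated molecules, in electronic energy at ωB97X-D/6-311+G(d,p)//B3LYP-D3(BJ)/def2-SVP in the gas phase. Staying with that functional and changing only the basis set, we arrive at a 17.3 kcal/mol barrier above the separated molecules, in electronic energy at ωB97X-D/def2-TZVP//B3LYP-D3(BJ)/def2-SVP in the gas phase.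

Now the far end of the path, taken in the same order. The geometry's own level has a reaction energy that comes to -51.8 kcal/mol between the separate, relaxed molecules of the two sides, in electronic energy at B3LYP-D3(BJ)/def2-SVP in the gas phase. Our first single point gives a reaction energy that comes to -48.1 kcal/mol between the separate, relaxed molecules of the two sides, in electronic energy at B3LYP/6-31G(d)//B3LYP-D3(BJ)/def2-SVP in the gas phase. The next entry on the board is a reaction energy that comes to -55.5 kcal/mol between the separate, relaxed molecules of the two sides, in electronic energy at ωB97X-D/6-311+G(d,p)//B3LYP-D3(BJ)/def2-SVP in the gas phase. The final entry in this column is a reaction energy that comes to -52.8 kcal/mol between the separate, relaxed molecules of the two sides, in electronic energy at ωB97X-D/def2-TZVP//B3LYP-D3(BJ)/def2-SVP in the gas phase.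

Let us return to the barriers and set each single point against the level of the geometry. Taking our first single point again, with B3LYP-D3(BJ)/def2-SVP as the reference, B3LYP/6-31G(d)//B3LYP-D3(BJ)/def2-SVP gives a barrier, counted from the separated molecules, that is 6.8 kcal/mol higher, in electronic energy in the gas phase. For the next one on the board, with B3LYP-D3(BJ)/def2-SVP as the reference, ωB97X-D/6-311+G(d,p)//B3LYP-D3(BJ)/def2-SVP gives a barrier, counted from the separated molecules, that is 4.6 kcal/mol higher, in electronic energy in the gas phase. And for the final entry, with B3LYP-D3(BJ)/def2-SVP as the reference, ωB97X-D/def2-TZVP//B3LYP-D3(BJ)/def2-SVP gives a barrier, counted from the separated molecules, that is 7.1 kcal/mol higher, in electronic energy in the gas phase.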